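`[Pd:1]([C@@H:5]([CH2:4]c1nc(C(=O)Nc2nc(ccc2)C#N)sc1)C(=O)OC)(<-[C:3]1N(C=CN1c1c(cccc1C(C)C)C(C)C)c1c(cccc1C(C)C)C(C)C)[Br:6]>>[PdH:1]<-1(<-[C:3]2N(C=CN2c2c(cccc2C(C)C)C(C)C)c2c(C(C)C)cccc2C(C)C)([Br:6])<-[CH:5](C(=O)OC)=[CH:4]1c1csc(n1)C(Nc1nc(C#N)ccc1)=O`

Start at the far end of the drawing, where a nitrile sits on a six-membered pyridine ring, and the ring carbon on the far side of the ring nitrogen bears the amide nitrogen. The amide carbonyl leads on to a thiazole, a five-membered ring with sulfur and nitrogen, and that ring carries C4, the carbon that holds H4. C4 is bonded to C5, which also holds a methyl ester, and C5 is bonded to Pd1. Around the metal, C3 lies between the nitrogens of a five-membered ring, each nitrogen bearing a benzene ring with isopropyl groups on both flanks, and Br6 sits directly on Pd1. At the start Pd1 holds a bis(diisopropylphenyl) imidazolylidene carbene and bromide.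

In kind, the step is a beta-hydride elimination at palladium. In the drawing Pd1-H4 forms while C4-H4 breaks; C4 joins Pd1 as part of the bound alkene. Behind both energies and geometries stands OrbMol v2, a neural network potential. The nitrile, the pyridine, the amide and the thiazole ring take no part in the drawn bond changes, and the thiazole stays on C4 and the ester on C5 throughout.

The drawing still leaves some matters open. What does the metal touch before H4 moves? The drawing omits it, but at the start H4 and C4 are already held by Pd1, an agostic contact. How do the groups sit around Pd1 on either side of the step? At the start C5 stands across Pd1 from C3, at the end the former H4 from Br6, and no rearranged form was computed. Which way do the ester and the thiazole lie on the new alkene? At the end the two groups on the bound alkene stand on one side of the double bond.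

Now the shape along the step, with the moving hydrogen first. C4-H4 goes from 1.17 Å at the start to 1.68 Å at the saddle. At the saddle point Pd1-H4 is 1.54 Å, at the end 1.53 Å. The carbon pair comes next. Pd1-C4 is 2.33 Å at the start and 2.21 Å in the transition state. Pd1-C5 runs from 2.02 Å at the start to 2.13 Å in the transition state and to 2.24 Å at the end. C5-C4 passes from 1.50 Å through 1.41 Å at the saddle point to 1.37 Å. The carbene and the bromide complete the picture. Pd1-Br6 is 2.43 Å at the start, 2.50 Å at the saddle point and 2.57 Å at the end. At the start Pd1-C3 is 2.10 Å, at the transition state 2.07 Å, at the end 2.00 Å.

The energies come last. OrbMol v2 aims to copy ωB97M-V/def2-TZVPD; a small network trained at this level on similar steps corrected its electronic energies. The electronic energies include no zero-point energy, and a hydrogen moves in this step. Barriers count from the first minimum, in gas-phase electronic energy, save where noted. The path passes through a saddle point 7.5 kcal/mol above the start in electronic energy. The barrier comes from one initial conformer. The frequencies give 6.8 kcal/mol as the free energy of activation at 298 K and one atmosphere (low modes after Grimme). Thermal terms stem from the potential without the correction. Counted from the start, the final form is 1.1 kcal/mol lower in electronic energy. The free energy of the step at 298 K comes to -0.1 kcal/mol. The remaining steps of the cycle were not calculated.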